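The bonds to make and to break stand in the labelled reaction: `C[CH2:1][NH:7][CH2:2][CH:6](C)O>>C/[CH:1]=[NH+:7]\[CH2-:2].C[CH2:6]O`. A class means here the same pattern of bonds that form, break or change their order, between the same elements; its members are steps of two public data sets, computed anew.

C6-H1 has to form, and C6-C2 and C1-H1 have to break. The starting material is a single molecule, an amino alcohol with a secondary amine at its centre. N7 carries one hydrogen and two carbon arms. One arm is an ethyl group: C1 is its methylene carbon, bonded to N7, to a methyl group and to two hydrogens, and H1 is one of those two. The other arm begins at C2, a methylene carbon with two hydrogens, bonded to N7 and to C6. C6 is the alcohol carbon and bears a hydroxyl group, a methyl group and one hydrogen. The two methyl groups and the hydroxyl group stay as drawn throughout.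

H1 passes from C1 to C6 in the same step in which C6 parts from C2. At the saddle point the reacting atoms form a ring of five atoms: C1, N7, C2, C6 and H1. One molecule goes in and two come out. C1-N7 rises to a double bond, and C1 is left bearing its methyl group and one hydrogen. N7 keeps its hydrogen and now bears a formal positive charge, and C2 is a methylene end with a formal negative charge. This fragment is an azomethine ylide. The other product is ethanol, in which the former H1 sits on C6 in the place of C2.

Gas phase, electronic energies, barriers from the minimum at the reactant end of the path; the geometries come from B3LYP-D3(BJ)/def2-SVP. -0.2 kcal/mol: by so much this step's barrier moves from B3LYP/def2-SVP, 80.5 kcal/mol, to B3LYP-D3(BJ)/def2-SVP, 80.3 kcal/mol. That move has a median of -0.2 kcal/mol in its class (79 steps computed alike) and runs from -0.6 kcal/mol to +0.7 kcal/mol in eight of ten: this step lies inside that span. Between B3LYP/def2-SVP and B3LYP-D3(BJ)/def2-SVP the class's median move is small, -0.2 kcal/mol: on a next step of this class computed alike it is the allowance that counts: 0.9 kcal/mol around the barrier at B3LYP/def2-SVP with the median added, as in eight of ten or more of these steps. For this step the sum is 80.3 kcal/mol and the barrier at B3LYP-D3(BJ)/def2-SVP 80.3 kcal/mol: 0.0 kcal/mol apart, within the allowance; with nothing added the two barriers lie 0.2 kcal/mol apart; this step is one of the 79 steps counted. With the geometries unchanged, a better level, ωB97M-V/def2-TZVP, gives this step a barrier of 88.9 kcal/mol.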